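`CO/[CH:3]=[CH:4]/[CH:2]=[CH2:8].COC(=O)C[CH:7]=[O:6]`

How high is the barrier of this step at each of four levels of theory, when one set of geometries is kept throughout?

At the saddle point the bonds change in a ring of six reacting atoms, C3, C4, C2, C8, C7 and O6, and the reaction that builds it is `CO/[CH:3]=[CH:4]/[CH:2]=[CH2:8].COC(=O)C[CH:7]=[O:6]>>COC(=O)C[C@@H:7]1[CH2:8][CH:2]=[CH:4][C@H:3](OC)[O:6]1`. As drawn, from left to right, this step is a hetero-Diels-Alder reaction of a diene with a heterodienophile. The transition state is endo.

In the first reactant, C3 carries the methoxy group and C8 is the methylene end of the chain. In the second, C7 is the carbonyl carbon bearing the side chain with the ester group, and O6 is its oxygen. Two bonds form, C8-C7 and C3-O6. C2-C4 rises to a double bond, while C8-C2, C4-C3 and C7-O6 each drop to a single bond. The product is a six-membered ring in which O6 links C3, which keeps the methoxy group, to C7, which keeps the side chain.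

The saddle point and the minima on both sides were optimised at B3LYP-D3(BJ)/def2-SVP, and each other level here is a single point on those geometries. Here the level is B3LYP-D3(BJ)/def2-SVP in the gas phase, energies are told in electronic energy and a barrier is measured from the separated molecules, save where something else is named. What does each change of level do to the barrier, and in which direction? What do the barriers and the reaction energies then come to?

Start with the change that keeps the basis set: in electronic energy in the gas phase, the change from B3LYP-D3(BJ)/def2-SVP to B3LYP/def2-SVP//B3LYP-D3(BJ)/def2-SVP raises the barrier, counted from the separated molecules, by 8.5 kcal/mol. Next comes the change of basis set: in electronic energy in the gas phase, the change from B3LYP-D3(BJ)/def2-SVP to B3LYP-D3(BJ)/def2-TZVP//B3LYP-D3(BJ)/def2-SVP raises the barrier, counted from the separated molecules, by 3.8 kcal/mol. Then comes the change to another functional and basis set: in electronic energy in the gas phase, the change from B3LYP-D3(BJ)/def2-SVP to ωB97X-D/def2-TZVP//B3LYP-D3(BJ)/def2-SVP raises the barrier, counted from the separated molecules, by 6.5 kcal/mol.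

The barriers themselves come in the same order of levels. The level of the geometries assigns the step an 11.0 kcal/mol barrier at B3LYP-D3(BJ)/def2-SVP in the gas phase, in electronic energy, above the separated molecules. The first single point gives a 19.5 kcal/mol barrier at B3LYP/def2-SVP//B3LYP-D3(BJ)/def2-SVP in the gas phase, in electronic energy, above the separated molecules. The second gives a 14.8 kcal/mol barrier at B3LYP-D3(BJ)/def2-TZVP//B3LYP-D3(BJ)/def2-SVP in the gas phase, in electronic energy, above the separated molecules. The third gives a 17.5 kcal/mol barrier at ωB97X-D/def2-TZVP//B3LYP-D3(BJ)/def2-SVP in the gas phase, in electronic energy, above the separated molecules.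

Now the reaction energies, again in that order. The level of the geometries gives a reaction energy of -30.8 kcal/mol at B3LYP-D3(BJ)/def2-SVP in the gas phase, in electronic energy, between the separate, relaxed molecules of the two sides. The first single point gives a reaction energy of -21.6 kcal/mol at B3LYP/def2-SVP//B3LYP-D3(BJ)/def2-SVP in the gas phase, in electronic energy, between the separate, relaxed molecules of the two sides. The second gives a reaction energy of -22.6 kcal/mol at B3LYP-D3(BJ)/def2-TZVP//B3LYP-D3(BJ)/def2-SVP in the gas phase, in electronic energy, between the separate, relaxed molecules of the two sides. The third gives a reaction energy of -28.9 kcal/mol at ωB97X-D/def2-TZVP//B3LYP-D3(BJ)/def2-SVP in the gas phase, in electronic energy, between the separate, relaxed molecules of the two sides.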